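The forecaster thought first of a carbene: it reasoned that the step should be the reverse of a carbene inserting into a bond between carbon and hydrogen. Before I retell the rest, the structures, so I can find my place again later.

The reactant is `C1=C[CH2:7][CH2:6][O:5]C1`, a six-membered ring holding one oxygen and one double bond. C6 sits between O5 and C7 and carries H6. The product is `C(=C/[CH3:7])/C[O+:5]=[CH-:6]`, an open chain. Between the two drawings C6-C7 breaks, C6-H6 breaks and C7-H6 forms. In the product C7 is a methyl carbon at the end of the alkene, and C6 is drawn with a formal negative charge next to a formally positive O5. The reacting atoms C6, C7 and H6 make a ring of three atoms at the transition state.

Now the reasoning. The forecaster argued that insertions of this kind would run with almost no barrier of their own. It reasoned that the reverse should therefore have to pay for nearly the whole energy difference between the two sides. The forecaster thought that donation from the oxygen lone pair into C6 would temper the cost, but it judged that this could not pay for turning a saturated carbon into a divalent one. The barrier was therefore expected to be about as high as the reaction energy itself.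

On geometry the forecaster reasoned from the same point. With so little barrier expected for the way back, the transition state should look like the product. The forecaster pictured the carbon-carbon bond stretched well beyond a single bond. It expected H6 to be essentially bonded to C7, with the new bond only slightly elongated from its final value. The guessed position was late.

The saddle point and the energies at ωB97X-D3/def2-TZVP are those of the data set of Grambow, Pattanaik and Green: electronic energies in the gas phase, each side as the set optimised it. The set checked that the motion of the imaginary mode fits the bonds that change and reports no path followed down from the saddle point. Bond orders (Wiberg, IAO basis) and IAO charges are ours, at B3LYP-D3(BJ)/def2-SVP on the set's geometries, as is any energy named at that level.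

Geometry before energies. For the ring bond that opens, the optimised structures have a C6-C7 distance of 1.52 Å in the reactant and a C6-C7 distance of 2.22 Å at the transition state. On that separation, the forecast of 2.15 Å for C6-C7 is 0.07 Å shorter than the calculated value and counts as a hit.

Next the hydrogen. The bond it leaves shows a C6-H6 distance of 1.10 Å in the reactant and a C6-H6 distance of 1.22 Å at the transition state. The bond it makes shows a C7-H6 distance of 1.37 Å, against a C7-H6 distance of 1.09 Å in the product. The blind forecast of 1.20 Å for C7-H6 at the transition state is 0.17 Å shorter than the calculated value. Setting the two hydrogen contacts of the saddle point side by side: C7-H6 at the transition state, 1.37 Å, is longer than C6-H6, 1.22 Å.

Bond orders for the same picture: the saddle point has C6-C7 with a bond order of 0.51 at the transition state, C6-H6 with a bond order of 0.61 and C7-H6 with a bond order of 0.32. The neighbouring bond to oxygen is worth a note too, as C6-O5 with a bond order of 1.20.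

Charges, each beside its reactant value. The calculation finds C6 with a charge of -0.03 e in the reactant and C6 with a charge of -0.17 e at the transition state. For the hydrogen it is H6 with a charge of 0.10 e in the reactant and H6 with a charge of 0.19 e at the transition state.

Then the energies. The two sides differ by a reaction energy that comes to 66.4 kcal/mol. The way back has a 23.9 kcal/mol reverse barrier above the product. In the forward direction the step has a barrier of 90.3 kcal/mol above the reactant. Against this number, the blind forecast of 78.0 kcal/mol for the barrier lies 12.3 kcal/mol under the calculated value. At the data set's level, the guess of almost no barrier for the way back was too low, as was the guess of a forward barrier about as high as the reaction energy.

How far has each bond come? As shares: C6-C7 has made 49% of its change in bond order at the transition state, C6-H6 has made 35% of its change in bond order, and C7-H6 has made 34% of its change in bond order. At the transition state, C6-C7 is further along than C7-H6. On average the three forming and breaking bonds stand at 39% of their change in bond order at the transition state. As to where the saddle point stands, the blind forecast that the transition state would be late does not hold: this is an early transition state.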